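`CC(=O)N(C)[C:4]1=[C:7](Cl)[C:9](=[O:10])[C:1](=[O:5])[O:8]1`

Notes on one pair, one change. Both reactants have a five-membered ring with one ring oxygen. Going around the ring: O8, C4, C7, C9, C1, back to O8. C7 carries chlorine, C9 carries O10 as a carbonyl, C1 carries O5 as a carbonyl, and C4 is double-bonded to C7. The group that differs sits directly on C4, a reacting atom: `CC(=O)N(C)[C:4]1=[C:7](Cl)[C:9](=[O:10])[C:1](=[O:5])[O:8]1` has the acetyl(methyl)amino group there, bonded through its nitrogen, and `CC(=O)c1ccc([C:4]2=[C:7](Cl)[C:9](=[O:10])[C:1](=[O:5])[O:8]2)cc1` has the 4-acetylphenyl group, bonded through a ring carbon. Two bonds break, O8-C1 and C1-C9. C1 leaves with O5 as carbon monoxide, `[C-]#[O+]`. O8-C4 rises to a double bond, C7-C4 drops to a single bond, C9-C7 rises to a double bond, and C1-O5 rises to a triple bond. The open chain is `CC(=O)N(C)C(=O)C(Cl)=C=O` with the acetyl(methyl)amino group and `CC(=O)c1ccc(C(=O)C(Cl)=C=O)cc1` with the 4-acetylphenyl group.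

The forecaster reasoned that C4 would take on positive character as it turned into a carbonyl carbon. It expected a nitrogen lone pair on C4 to ease the step, even one shared with the acetyl carbonyl. The forecaster expected the para acetyl group to drain electron density from the 4-acetylphenyl ring, leaving little help for C4. The forecaster expected the acetyl(methyl)amino member to have the lower barrier and guessed the size of the gap.

Barriers are counted from the reactant at its lowest located minimum; unless something else is named they are given in electronic energy, in the gas phase, at ωB97M-V/def2-TZVP//B3LYP-D3(BJ)/def2-SVP. On which member: the blind forecast that the acetyl(methyl)amino member would have the lower barrier holds: the barrier in electronic energy above the reactant at its lowest located minimum at ωB97M-V/def2-TZVP//B3LYP-D3(BJ)/def2-SVP in the gas phase for the 4-acetylphenyl member, 32.6 kcal/mol, is higher than that for the acetyl(methyl)amino member, 26.5 kcal/mol. As for the size, the blind forecast of 4.0 kcal/mol for the gap by which the acetyl(methyl)amino member would lie below the other, both barriers taken in electronic energy above the reactant at its lowest located minimum at ωB97M-V/def2-TZVP//B3LYP-D3(BJ)/def2-SVP in the gas phase, came out 2.1 kcal/mol too small. Going from one member to the other, the barrier in electronic energy above the reactant at its lowest located minimum at ωB97M-V/def2-TZVP//B3LYP-D3(BJ)/def2-SVP in the gas phase of the acetyl(methyl)amino member lies 6.1 kcal/mol below that of the 4-acetylphenyl member.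

Now the transition states, bond by bond. Bond orders are Wiberg bond orders in the IAO basis and charges are IAO charges, at B3LYP-D3(BJ)/def2-SVP. O8 joins C1 to C4, the atom with the group, and the calculation has the two members are about the same in the O8-C1 distance and the charge on C9, all at the transition state. The other breaking bond is C1-C9: C1-C9 at the transition state of the 4-acetylphenyl member, 2.15 Å, is longer than that bond at the transition state of the acetyl(methyl)amino member, 2.06 Å. Within each member, at the transition state of the acetyl(methyl)amino member, C1-C9 is less advanced than O8-C1, and at the transition state of the 4-acetylphenyl member, C1-C9 is less advanced than O8-C1. On position along the path, the transition state is late in both members. The two ends of O8-C1 carry charge: the charge on O8 at the transition state of the 4-acetylphenyl member, -0.41 e, is more positive than that at the transition state of the acetyl(methyl)amino member, -0.44 e, and the charge on C1 at the transition state of the 4-acetylphenyl member, 0.26 e, is more negative than that at the transition state of the acetyl(methyl)amino member, 0.29 e. As for where the step ends, the reaction energy in electronic energy between the separate, relaxed molecules of the two sides at ωB97M-V/def2-TZVP//B3LYP-D3(BJ)/def2-SVP in the gas phase for the acetyl(methyl)amino member, 13.4 kcal/mol, is lower than that for the 4-acetylphenyl member, 20.1 kcal/mol.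

Does the barrier go along with a distance at the transition state?

In this pair the lower barrier in electronic energy above the reactant at its lowest located minimum at ωB97M-V/def2-TZVP//B3LYP-D3(BJ)/def2-SVP in the gas phase goes with the shorter C1-C9 distance at the transition state.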